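How high is the barrier of the step below, and on what does the number depend?

In `CCC(=O)[C@:9]1(C)[CH:7]=[CH:5][CH2:3][S:8]1(=O)=O>>CCC(=O)/[C:9](C)=[CH:7]/[CH:5]=[CH2:3].O=[S:8]=O`, C9 carries a methyl group and a propanoyl group and is bonded to S8 and C7. S8 bears two oxygen atoms and is also bonded to C3, a methylene end. C7 and C5 share the double bond of the ring.

The step drawn here, read from left to right, is a cheletropic loss of sulfur dioxide from a 3-sulfolene to a diene.

The drawn structures show what changes: C9-S8 breaks, C3-S8 breaks, C9-C7 rises to a double bond, C5-C3 rises to a double bond, and C7-C5 drops to a single bond. In the transition state of this path, the propanoyl carbonyl group is s-trans to the forming C9-C7 double bond.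

The forecaster mistook s-trans for the shape of the diene, when it describes only how the carbonyl group is turned, and so reasoned that this shape could not keep both carbon ends in contact with sulfur. From that premise it reasoned that one bond would go ahead of the other in a diradical-like event, and that such a path should cost more than a concerted route. The forecaster thought that the C9-S8 bond at the quaternary carbon would be weak. It expected the ketone-conjugated allyl radical and the sulfonyl radical to pull the barrier down. For the reaction energy the forecaster reasoned that two strong bonds to sulfur would be traded for one extra pi bond. It expected the step to cost energy, and it expected the ketone conjugation and the methyl group of the diene to recover some of that.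

The level is ωB97M-V/def2-TZVP//B3LYP-D3(BJ)/def2-SVP in the gas phase and the energies are given in electronic energy, unless something else is named; a barrier is counted from the reactant at its lowest located minimum.

The calculation finds a barrier in electronic energy above the reactant at its lowest located minimum at ωB97M-V/def2-TZVP//B3LYP-D3(BJ)/def2-SVP in the gas phase that comes to 33.7 kcal/mol. The blind forecast of 44.0 kcal/mol for the barrier in electronic energy above the reactant at its lowest located minimum at ωB97M-V/def2-TZVP//B3LYP-D3(BJ)/def2-SVP in the gas phase came out 10.3 kcal/mol too high.

The end of the path itself offers a second starting point. This count brings a barrier in electronic energy above the minimum at the reactant end of the path at ωB97M-V/def2-TZVP//B3LYP-D3(BJ)/def2-SVP in the gas phase that comes to 33.4 kcal/mol.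

Next comes the level of theory, with the same geometries. Keeping the structures of the saddle point and of the minima on both sides as B3LYP-D3(BJ)/def2-SVP gave them, the barrier in electronic energy above the reactant at its lowest located minimum in the gas phase is 19.3 kcal/mol at B3LYP-D3(BJ)/def2-SVP, 31.1 kcal/mol at PBE0-D3(BJ)/def2-TZVP, 28.5 kcal/mol at ωB97X-D/def2-SVP, 32.9 kcal/mol at ωB97X-D/def2-TZVP and 33.7 kcal/mol at ωB97M-V/def2-TZVP. Each shift is taken against the level of the geometries. First, set against B3LYP-D3(BJ)/def2-SVP, PBE0-D3(BJ)/def2-TZVP//B3LYP-D3(BJ)/def2-SVP raises the barrier, counted from the reactant at its lowest located minimum, by 11.8 kcal/mol, both in electronic energy in the gas phase. Next, set against B3LYP-D3(BJ)/def2-SVP, ωB97X-D/def2-SVP//B3LYP-D3(BJ)/def2-SVP raises the barrier, counted from the reactant at its lowest located minimum, by 9.2 kcal/mol, both in electronic energy in the gas phase. Last, set against B3LYP-D3(BJ)/def2-SVP, ωB97X-D/def2-TZVP//B3LYP-D3(BJ)/def2-SVP raises the barrier, counted from the reactant at its lowest located minimum, by 13.6 kcal/mol, both in electronic energy in the gas phase.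

The step ends with a reaction energy in electronic energy between the minima at the two ends of the path at ωB97M-V/def2-TZVP//B3LYP-D3(BJ)/def2-SVP in the gas phase that comes to 9.8 kcal/mol. A second count shows a reaction energy in electronic energy between the minima at the two ends of the path at B3LYP-D3(BJ)/def2-SVP in the gas phase that comes to -2.1 kcal/mol. Full separation brings a reaction energy in electronic energy between the separate, relaxed molecules of the two sides at ωB97M-V/def2-TZVP//B3LYP-D3(BJ)/def2-SVP in the gas phase that comes to 13.8 kcal/mol. The blind forecast of 12.0 kcal/mol for the reaction energy in electronic energy between the separate, relaxed molecules of the two sides at ωB97M-V/def2-TZVP//B3LYP-D3(BJ)/def2-SVP in the gas phase came out 1.8 kcal/mol too low, which counts as a hit.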